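Look at the reaction as drawn, and read it from left to right: `CC[N:4]=[N+:5]=[N-:1].C[C:7]#[C:6]c1ccccn1>>CC[n:4]1[n:5][n:1][c:6](-c2ccccn2)[c:7]1C`. What sits on the reacting atoms? Take the azide `CC[N:4]=[N+:5]=[N-:1]`. Its chain of three nitrogens runs N4, N5, N1, and an ethyl group sits on N4, attached through its methylene carbon. N5, in the middle, carries the formal plus charge and has no group of its own. N1, the terminal nitrogen, carries the formal minus charge and bears no substituent at all. Now the alkyne `C[C:7]#[C:6]c1ccccn1`. Its two reacting atoms are the carbons of the triple bond, C7 and C6. A methyl group sits on C7. A pyridine ring sits on C6, joined through the ring carbon that stands next to the ring nitrogen, and that places the ring nitrogen two bonds away from C6.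

As drawn, from left to right, this step is a 1,3-dipolar cycloaddition of an azide to an alkyne.

Which bonds form? Two of them: N4-C7 and N1-C6. The nitrogen with the ethyl group joins the carbon with the methyl group, and the bare terminal nitrogen joins the carbon with the pyridine ring. Does anything break? As drawn, no bond does: N4-N5, N5-N1 and C7-C6 all stay between the same atoms. What do you get? The product `CC[n:4]1[n:5][n:1][c:6](-c2ccccn2)[c:7]1C`. Read its new ring round: N4, N5, N1, C6, C7 and back to N4, five atoms in all. The ethyl group stays on N4, the methyl group on C7 and the pyridine ring on C6. The ethyl and methyl groups now stand on neighbouring ring atoms, and the pyridine ring stands on the ring atom bonded to N1. N5 and N1 carry no group in the product, and the formal charges of the azide are gone as drawn. Between the two ends lies the saddle point, where the reacting atoms form a ring of five atoms. How far have N4-C7 and N1-C6 come there, how high is that point, and where does this step stand among its like?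

A bond's progress is the share made of its change in Wiberg bond order from end to end of the path; the energies, electronic, in the gas phase, at B3LYP-D3(BJ)/def2-SVP, count from the complex of the two partners. 22.2 kcal/mol up to the saddle point, -72.4 kcal/mol from end to end of the path. The saddle point has N4-C7 at 2.23 Å (bond order 0.25) and N1-C6 at 2.24 Å (bond order 0.27). On the mean the two forming bonds have come 20% of their way at the saddle point; the 204 steps of its class computed alike show a median of 22%, eight of ten between 21% and 24%: this step lies at the lower edge of that span, within a point of its end. These steps split at their median reaction energy, -66.6 kcal/mol: the more downhill half has its saddle points at a median of 21%, the other half at 22%: within a point of each other: in this class the two halves do not part; this step is of the more downhill half. From class to class: of the 167 classes computed alike, the third whose median reaction energies are the most downhill (-107.9 kcal/mol to -35.0 kcal/mol) has its classes' saddle points at a median of 26%, the middle third 39%, the third at the uphill end (-7.8 kcal/mol to +38.4 kcal/mol) 51%; this step's class, at -66.6 kcal/mol, is of the first third; for related steps textbooks know this direction, the more downhill the earlier the saddle point, as the Hammond postulate. In this step's class the bonds have come within 2 points of the class's median in eight of ten or more of the steps: so much to allow for on a next step of the class.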